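The bonds to be made and changed are read from the labels of the reaction `O[C:8]1=[CH:6]C[C:2](O)=[CH:9]N1>>O[C@:8]12N[C@H:9]1[C@@:2]1(O)C[C@@H:6]21`. What changes in this step is this: two carbon-carbon bonds form and two carbon-carbon double bonds become single bonds; the class of this step holds steps that start from one molecule, taken from a public data set and computed anew, that share one pattern of such changes with it. Membership goes by the changing bonds and by which of them share an atom, not by what else the molecule bears; the largest member has 9 non-hydrogen atoms.

The reactant is a six-membered ring of five carbons and one nitrogen, and the nitrogen bears a hydrogen. C8 is bonded to this nitrogen and carries a hydroxy group. A double bond joins it to C6, which carries a hydrogen. A methylene carbon links C6 to C2, which carries another hydroxy group. A double bond joins C2 to C9, which carries a hydrogen and is bonded to the same nitrogen. C8-C9 forms between the two neighbours of the nitrogen, and C2-C6 forms between the two neighbours of the methylene carbon. C8-C6 drops to a single bond, and C2-C9 drops to a single bond. At the saddle point the reacting atoms form a ring of four atoms. The product holds two new three-membered rings: C8, C9 and the nitrogen make up one, and C2, C6 and the methylene carbon make up the other. C8 and C2 now each bear a hydroxy group and three ring bonds, while C6 and C9 each bear a hydrogen and three ring bonds.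

One level throughout, B3LYP-D3(BJ)/def2-SVP, gas phase, geometries and harmonic frequencies included; in this class one molecule passes through the saddle point; each barrier is taken from the minimum at the reactant end of the path. Vibrations keep half a quantum each even at absolute zero: the zero-point energy; its change on the way to the saddle point goes into the barrier. A correction of -2.3 kcal/mol leads from this step's barrier of 98.5 kcal/mol in electronic energy to 96.2 kcal/mol with zero-point energy. 45 of this class's steps give a median correction of -1.7 kcal/mol; their middle four fifths span -2.5 kcal/mol to -0.2 kcal/mol; the step told here lies inside that range. With only the electronic barrier of a further step in hand: take off 1.7 kcal/mol, keep 1.5 kcal/mol as margin; at least four of five counted steps lay inside. On this step the rule predicts 96.8 kcal/mol, the calculation finds 96.2 kcal/mol, 0.6 kcal/mol away, inside the margin.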